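`c1cc(/[CH:8]=[CH:5]/[CH2:1][SiH3:2])co1`

Si2-C8 has to form and Si2-C1 has to break in the reaction as drawn, `c1cc(/[CH:8]=[CH:5]/[CH2:1][SiH3:2])co1>>c1cc([C@@H:8]([SiH3:2])[CH:5]=[CH2:1])co1`. As drawn, from left to right, this step is a 1,3-silyl shift of an allylsilane.

Take the reactant `[SiH3:2][CH2:1]/[CH:5]=[CH:8]/c1ccoc1` from the silicon end. Si2 carries three hydrogens and no other group, and it is bonded to the methylene carbon C1. C1 is joined by a single bond to C5, and C5 is joined by a double bond to C8. C5 and C8 each carry one hydrogen, and the furan ring sits on C8. That ring has five atoms, four carbons and one oxygen, and it is attached through a ring carbon that stands two bonds from the ring oxygen. Across the double bond, the ring on C8 and C1 on C5 are drawn trans to each other. The three carbons C1, C5 and C8 form an open chain, with the silyl group at one end and the ring at the other.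

In the product `[CH2:1]=[CH:5][C@H:8]([SiH3:2])c1ccoc1`, the silyl group stands at the other end of that chain. Si2-C8 forms and Si2-C1 breaks. C1-C5 rises to a double bond, and C5-C8 drops to a single bond. Reactant and product are therefore isomers. C1 is now a terminal methylene carbon, bonded to C5 alone among the heavy atoms. C8 has become a stereocentre with four different groups: one hydrogen, the silyl group, the furan ring and the vinyl group built from C5 and C1. In the reactant the double bond stands directly on the ring, whereas in the product the saturated carbon C8 separates the ring from the double bond. The bonds within the ring are drawn the same on both sides, and none of them is among the bonds that change.

The drawings give the two ends of the step and stop there. What lies between them comes from the calculation, which traced a path from the saddle point down to both ends.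

How far a bond has come means the share that it has made of its change in Wiberg bond order between the path's two ends; energies are electronic, at B3LYP-D3(BJ)/def2-SVP, in the gas phase, counted from the minimum at the reactant end of the path. The barrier comes to 48.7 kcal/mol, the reaction energy to +5.5 kcal/mol. The saddle point has Si2-C8 at 2.33 Å (bond order 0.25) and Si2-C1 at 2.41 Å (bond order 0.22). At the saddle point the two forming and breaking bonds have come 53% of their way on the mean; its class, 45 steps computed alike, has a median of 52%, with eight of ten from 50% to 54%: this step lies at the upper edge of that span, within a point of its end. These steps split at their median reaction energy, +4.2 kcal/mol: the less uphill half has its saddle points at a median of 51%, the other half at 53%: in this class the bonds have come less far at the saddle points of the less uphill steps; this step is of the more uphill half. Beside two other classes computed alike, from the most downhill on, each with its median reaction energy and the median of how far the bonds have come at its saddle points: 102 steps of the kind a [4+2] cycloaddition of an alpha-oxoketene with an alkyne to a 4H-pyran-4-one: -58.8 kcal/mol, 24%; 210 steps of the kind a four-electron ring opening of a 2H-oxete: -27.6 kcal/mol, 48%; this step's own class, 45 steps: +4.2 kcal/mol, 52%. Over the steps of this step's class the bond in Si2-C8's place is the further along at the saddle point in 0 of every 100, the one in Si2-C1's place in 100; in 0 the two are level or no call can be made; in this step Si2-C1 is the further along. Within 2 points of the median of this step's class: there lie eight of ten or more of its steps, and so much a next step of the class has to allow for; less far the less uphill that next step is.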